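`C[C@@:8]12[C@@H]3N[C@@H]3[C@@H:7]1[CH2:4]2`

Three bonds have to be made or broken, C7-H4, C4-H4 and C8-C7, in this reaction: `C[C@@:8]12[C@@H]3N[C@@H]3[C@@H:7]1[CH2:4]2>>C[C:8]1=[CH:4][CH2:7][C@H]2N[C@H]21`. A carbon-hydrogen bond forms, a carbon-carbon bond breaks, a carbon-hydrogen bond breaks and a carbon-carbon single bond becomes a double bond: this step and the other members of its class, steps that start from one molecule, taken from two public data sets and computed anew, share this pattern of bonds. The sorting looks at the changing bonds and at which of them share an atom, at nothing beyond in the molecule; the members hold up to 10 non-hydrogen atoms. The reactant is a tricycle of five ring carbons and one nitrogen. C8 carries the methyl group and is bonded to C7, to C4 and to an unlabelled ring carbon. C4 is a methylene carbon bearing H4 and a second hydrogen, and C4, C7 and C8 form a three-membered carbon ring. C7 bears one hydrogen and is bonded to the other unlabelled ring carbon. C8-C7 is shared by the three-membered carbon ring and a four-membered carbon ring, whose remaining two atoms are the unlabelled carbons. Those two carbons are also linked through a nitrogen bearing one hydrogen, and that makes a three-membered ring containing nitrogen. In the step, H4 passes from C4 to C7: C4-H4 breaks and C7-H4 forms. C8-C7 breaks in the same step, which opens both rings that share it, and C8-C4 rises to a double bond. At the saddle point the reacting atoms form a ring of four atoms. The product has a new ring of five carbons with its double bond between C8 and C4, where C4 now bears one hydrogen and C7 bears two. Gas phase, electronic energies, barriers from the minimum at the reactant end of the path; the geometries come from B3LYP-D3(BJ)/def2-SVP. From B3LYP-D3(BJ)/def2-SVP to ωB97M-V/def2-TZVP this step's barrier goes from 61.6 kcal/mol to 58.7 kcal/mol: by -2.9 kcal/mol. Eight of ten of the 309 steps of its class computed alike show a move between +0.1 kcal/mol and +5.4 kcal/mol, with a median of +2.7 kcal/mol: this step lies under the lower end of that span. Take the barrier at B3LYP-D3(BJ)/def2-SVP of a next step computed alike and add the median of its class; the barrier at ωB97M-V/def2-TZVP should lie within 2.7 kcal/mol of that: of the steps counted, eight of ten or more bear that out. Left as it stands, this step's 61.6 kcal/mol at B3LYP-D3(BJ)/def2-SVP lies 2.9 kcal/mol from its barrier at ωB97M-V/def2-TZVP; the sum with the median, 64.3 kcal/mol, is 5.6 kcal/mol off, outside the allowance; for this one step adding the median widens the miss. This step belongs to the 309 steps counted.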